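The bonds to be made and broken are named by the atom labels of the drawn reaction: `CC[C:5]#[N+:9][N-:7]C.C[C:3]#[C:2]Br>>CC[c:5]1[n:9][n:7](C)[c:3](C)[c:2]1Br`. The step drawn here, read from left to right, is a 1,3-dipolar cycloaddition of a nitrile imine to an alkyne.

Two bonds have to be made, C5-C2 and N7-C3, and none of the drawn bonds breaks outright. Two others have to give up bond order, C5-N9 and C2-C3.

One molecule, `CC[C:5]#[N+:9][N-:7]C`, has three heavy atoms in a row at its reacting end: C5, N9 and N7. C5 carries an ethyl group and is joined to N9 by a triple bond. N9 bears the formal positive charge and is joined by a single bond to N7. N7 bears the formal negative charge and a methyl group. The two ends of this row are C5 and N7, and they are the atoms that take new partners. N9 in the middle forms no new bond.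

The other molecule, `C[C:3]#[C:2]Br`, is a short alkyne with its triple bond between C2 and C3. C2 bears a bromine atom and C3 bears a methyl group, and neither alkyne carbon carries a hydrogen.

The drawing pairs the ends in one way: C5, with its ethyl group, bonds to C2, with its bromine, and N7, with its methyl group, bonds to C3, with its methyl group. Every atom of the two molecules stands in the product.

The product `CC[c:5]1[n:9][n:7](C)[c:3](C)[c:2]1Br` has a new five-membered ring, closed by C5-C2 and N7-C3, and it carries no formal charges. The two drawn triple bonds, C5-N9 and C2-C3, are now ring bonds, and the ethyl group, both methyl groups and the bromine stay on their atoms.

Counted from the separated molecules; in this class two molecules meet at the saddle point; all at B3LYP-D3(BJ)/def2-SVP, geometries and harmonic frequencies too, as ideal gases at 298.15 K and 1 atm each. A Gibbs free energy of activation adds to the electronic barrier the changes in zero-point energy, thermal enthalpy and, times minus the temperature, entropy. A correction of +12.7 kcal/mol leads from 3.8 kcal/mol in electronic energy to 16.5 kcal/mol in free energy. Two molecules become one unit at the saddle point, so free motion turns into vibration: the entropy term alone comes to +12.1 kcal/mol. In the 108 reactions counted for this class the median correction is +12.3 kcal/mol, four in five from +11.3 kcal/mol to +13.9 kcal/mol; here it lies inside that range. A margin of 1.6 kcal/mol around the electronic barrier plus 12.3 kcal/mol took in at least four in five of these reactions: keep it for a further reaction. Here: 16.1 kcal/mol by the sum, 16.5 kcal/mol by the calculation: 0.4 kcal/mol apart, inside the margin.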